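`CC[N+:5](=[CH2:9])[O-:2].C[C:8](C(F)(F)F)=[CH2:4]>>CC[N:5]1[CH2:9][CH2:4][C@@:8](C)(C(F)(F)F)[O:2]1`

`CC[N+:5](=[CH2:9])[O-:2].CO[C:8](C)=[CH2:4]>>CC[N:5]1[CH2:9][CH2:4][C@@:8](C)(OC)[O:2]1`

Read from left to right, both reactions drawn here are of one class: each is a 1,3-dipolar cycloaddition of a nitrone to an alkene.

Same in both members: the nitrone, with an ethyl group on N5, the methylene end C9 double-bonded to N5, and O2 single-bonded to N5. N5 carries the formal positive charge and O2 the formal negative one. Also the same: the alkene frame, with the methylene end C4 double-bonded to C8 and a methyl group on C8. Two bonds form in both reactions: C9-C4 joins the carbon end of the nitrone to the methylene end of the alkene, and O2-C8 joins the nitrone oxygen to the substituted alkene carbon. No bond breaks in the drawing. C9-N5 drops to a single bond. C4-C8 drops to a single bond.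

The one change is the second substituent on C8. The trifluoromethyl member has a trifluoromethyl group there, attached through its carbon; the methoxy member has a methoxy group there, attached through its oxygen. Either group sits directly on C8, an atom that takes on a new bond, and C4 is the next atom along. Each product is a saturated ring of five atoms, running N5, C9, C4, C8, O2 and back to N5. The ethyl group stays on N5, and C8 ends up bonded to O2, C4, the methyl group and the varied group.

The geometries come from the gas phase for both media; two barriers that lie 1.0 kcal/mol or less apart count as too close to call; electronic energy and the level B3LYP-D3(BJ)/def2-SVP apply to every barrier here; the zero of both barriers is the separated molecules.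

In the gas phase one finds a barrier of 4.5 kcal/mol for the trifluoromethyl member and of 8.3 kcal/mol for the methoxy member: the trifluoromethyl member has the lower barrier, by 3.8 kcal/mol.

The barriers in a conductor-like polarizable continuum model of toluene are 5.7 kcal/mol for the trifluoromethyl member and 10.2 kcal/mol for the methoxy member; between the two lies a gap of 4.5 kcal/mol, the trifluoromethyl member being the lower.

Going from the gas phase to the conductor-like model of toluene, the barrier of the trifluoromethyl member moves by +1.2 kcal/mol, that of the methoxy member by +1.9 kcal/mol; the gap, the methoxy member's barrier less the trifluoromethyl member's, goes from +3.8 kcal/mol to +4.5 kcal/mol: a move of 0.7 kcal/mol.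

Over 348 counted pairs, made of 443 reactions of this class, the same change of medium moves a barrier by 1.7 kcal/mol in the median and a pair's gap by 0.3 kcal/mol, sizes without sign; eight of ten gaps move by 0.5 kcal/mol or less; the order that is called in the gas phase, in 252 pairs, stands in the conductor-like model of toluene in 236, is turned round in none and is too close to call in 16; this pair is one of those counted.

As for a further pair of this class, the gap in the conductor-like model of toluene is usually found within 0.5 kcal/mol of the gap in the gas phase; the barriers themselves move at least twice as far: 1.7 kcal/mol in the median against 0.3 kcal/mol; these numbers are on the change of medium alone, not on how true the continuum model is.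

The gap of this pair moves by 0.7 kcal/mol, which lies beyond the 0.5 kcal/mol that covers eight cases of ten; the order of the two holds, with the trifluoromethyl member the lower in the gas phase as in the conductor-like model of toluene.

How often such an estimate holds was counted on some computed cases of the class; for further cases it may hold less often.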